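Drawn with its reacting atoms labelled, the step reads `OC/[CH:6]=[CH:2]/COC/[CH:7]=[CH:5]/[CH:1]=[CH2:9]>>OC[C@@H:6]1[CH2:9][CH:1]=[CH:5][C@@H:7]2COC[C@H:2]21`, and the groups on those atoms are the place to begin. The open chain holds three carbon-carbon double bonds. Two of them belong to a diene: C9-C1 and C5-C7 are double bonds, joined through the single bond C1-C5. C9 is a bare methylene end, and C1 and C5 carry one hydrogen each. C7 is bonded to a methylene group, which is bonded to the ether oxygen. A second methylene group links that oxygen to C2. The third double bond is C6-C2, and C6 carries the hydroxymethyl group. C7 and C2 are therefore tied to each other by a tether of three atoms: methylene, oxygen, methylene. C9 and C6 are the two free ends.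

The step is an intramolecular Diels-Alder reaction, and two bonds form in it: C7-C2 closes across the tether, and C9-C6 joins the free ends. The product `OC[C@@H:6]1[CH2:9][CH:1]=[CH:5][C@@H:7]2COC[C@@H:2]12` has a ring of six carbons, C6, C9, C1, C5, C7 and C2, with its one double bond at C1-C5. That ring shares C7-C2 with a five-membered ring holding the ether oxygen, and the hydroxymethyl group stays on C6. C6, C7 and C2 are stereocentres in the product as drawn, and the open chain has none. The saddle point taken up here has the trans shape. How high is that saddle point?

Energies are electronic, at B3LYP-D3(BJ)/def2-SVP; the barrier is counted from the minimum at the reactant end of the path; each number in a solvent rests on single points at the gas-phase geometries and is set against the gas phase; 0.5 kcal/mol or less counts as about the same. The calculation arrives at a barrier of 21.4 kcal/mol in the gas phase. With the conductor-like model, acetonitrile lowers the barrier by 0.4 kcal/mol; toluene lowers it by 0.2 kcal/mol: both count as about the same as in the gas phase. With SMD, acetonitrile lowers the barrier by 0.3 kcal/mol; toluene raises it by 0.1 kcal/mol: both count as about the same as in the gas phase. For each solvent the two continuum models, the conductor-like one and SMD, give barriers within 0.5 kcal/mol of each other. The charges are IAO charges. The labelled atoms are the carbons C1, C2, C5, C6, C7 and C9 as drawn, where C9-C6 and C7-C2 form, C1-C5 rises to a double bond, and C9-C1, C5-C7 and C6-C2 each drop to a single bond. At the transition state the labelled atoms bear about as much charge, signs aside, as at the reactant end of the path. Take 100 steps computed alike whose labelled atoms bear about as much charge, signs aside, at the transition state: acetonitrile in the conductor-like model lowers the barrier in 48 of them, leaves it about the same in 35 and raises it in 17; this step is among the 35 with about the same barrier; in SMD acetonitrile leaves this step's barrier about the same.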